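Student: Given this drawing, how large is the barrier, and how far have the bonds changed at the saddle point?

Tutor: Let us begin with the drawn structures and read them slowly: `o1c(C)ccc1/C=C1\NC(=O)c2[c:9]([nH:3]c(cc12)C)=[S:8].[OH2:4]>>[SH:8][c:9]1[n:3]c(cc2/C(NC(=O)c21)=C/c1oc(C)cc1)C.[OH2:4]`. The substrate is a fused bicycle, a six-membered ring holding a nitrogen joined to a five-membered ring holding an amide group. A furan ring bearing a methyl group hangs on the exocyclic double bond. On the left, N3 carries H3 and is bonded directly to C9, and C9 is double-bonded to S8. The water holds H4 on O4. On the right, N3 has lost H3, S8 carries the former H4, and the water holds the former H3 on O4. Reading the two sides against each other, N3-H3 breaks, H4-O4 breaks, S8-H4 forms, H3-O4 forms, and C9-S8 drops to a single bond. The change drawn is a proton shift from a nitrogen to the sulfur of the thiocarbonyl group beside it, with water carrying the proton.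

Before any numbers, consider what someone could reason from the drawing alone. The forecaster saw the drawings, the changing bonds, the method and what was asked, but no number. The forecaster pictured one water lying across the N3, C9, S8 edge. It reasoned that H3 would move onto O4 while H4 left O4 for S8. It judged the angles of this cyclic relay to be nearly comfortable. The forecaster thought the neighbouring ring carbonyl would withdraw electron density and make N3-H3 fairly acidic. It reasoned that a soft, polarizable S8 with thiolate character would accept a proton readily. Loss of zero-point energy in the two moving protons should reduce the electronic barrier. The forecaster assumed that tightening the ring would add little free energy. It guessed one figure for the barrier from these considerations. For the geometry, the forecaster pictured a thiolate-like ring with a hydronium-like water. It reasoned that the acidic proton H3 should transfer early since water is a poor acid toward sulfur. H3 should be well along toward O4, with N3-H3 clearly stretched. H4 should be partly shared too, with H4-O4 stretched.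

Now we can turn to the calculation. Both geometries and energies rest on OrbMol v2, a neural network potential. The potential was fitted to ωB97M-V/def2-TZVPD. Each electronic energy includes a correction from a small network taught on like steps at the potential's target DFT level. Throughout, counting starts at the partners' complex, with gas-phase free energy (low modes after Grimme, 298 K, 1 atm).

Take the height of the step first. The calculated step has a barrier of 12.6 kcal/mol. The blind guess of 14.0 kcal/mol for the barrier lay 1.4 kcal/mol too high. Beside that stands a -0.6 kcal/mol reaction energy, from start to end of the path, where the products remain together as one complex. One arrangement and conformer of the partners was followed, and a lower one may exist.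

That leaves the bonds themselves. Here, the bond orders are of Wiberg's kind, computed with GFN2-xTB. The bonds that break show N3-H3 with a bond order of 0.40 in the transition structure and H4-O4 with a bond order of 0.46. The bonds that form show S8-H4 with a bond order of 0.44 and H3-O4 with a bond order of 0.48. The sulfur's bond to carbon appears as C9-S8 with a bond order of 1.27.

Lengths give the same four bonds to hydrogen in ångström. For the bonds that form, the optimised structures have S8-H4 at 1.62 Å in the transition structure and H3-O4 measuring 1.19 Å at the saddle point. Next to these stand S8-H4 measuring 1.34 Å at the product end of the path and H3-O4 measuring 0.98 Å at the end of the path.

Now look at the bond at nitrogen. The calculation returns N3-H3 measuring 1.02 Å in the path's first minimum and N3-H3 measuring 1.31 Å in the transition structure. The forecast of 1.30 Å for N3-H3 came out 0.01 Å too short.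

Finally, look inside the water. The optimised structures carry H4-O4 measuring 0.98 Å at the path's reactant end and H4-O4 measuring 1.24 Å in the transition state. The guess of 1.25 Å for H4-O4 lay 0.01 Å too long. The thermal terms stem from the uncorrected potential.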